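The bonds at stake in `C[C:7]#[C:6]C.c1cncc([S:8][OH:9])c1>>C/[CH:7]=[C:6](\C)[S@@:8](c1cccnc1)=[O:9]` are these: C7-H9 and C6-S8 have to be made, and O9-H9 has to be broken. On the left stand two molecules. The alkyne `C[C:7]#[C:6]C` has a methyl group on each of its two triple-bonded carbons, C6 and C7. The sulfenic acid `[OH:9][S:8]c1cccnc1` has a pyridine ring bonded through carbon to S8, with O9 on S8 and H9 on O9. H9 has to travel from O9 to C7, and S8 has to bond to C6. On the right, C6 bears S8 and a methyl group, C7 bears the former H9 and the other methyl group, and a double bond joins C6 and C7. O9 stays on S8, now as the oxygen of the sulfoxide, and the pyridine ring stays on S8 as well. As drawn, from left to right, this step is a syn addition of a sulfenic acid to an alkyne over five centres, giving the vinyl sulfoxide.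

In what comes next, the level is B3LYP-D3(BJ)/def2-SVP in the gas phase, the energies are given in electronic energy and a barrier is counted from the complex of the two partners, unless something else is named. Throughout, by bond order is meant the Wiberg bond order in the IAO basis. The atoms to watch on the way are H9, with its bonds to O9 and C7, and S8, with its bond to C6. Once 25% of the stretch of the path in which the bonds change lies behind, the electronic energy at B3LYP-D3(BJ)/def2-SVP in the gas phase has come to 16.7 kcal/mol above the complex of the two partners; C7-H9 measures 1.68 Å (bond order 0.16), C6-S8 measures 2.56 Å (0.15), O9-H9 measures 1.02 Å (0.70).

Where does the transition state lie? The transition state comes at 39% of the stretch of the path in which the bonds change. How far have the three changing bonds come at that point? At the transition state the three forming and breaking bonds stand, on average, at 43% of their change in bond order; under 40% counts as early and over 60% as late, so it is central; the per cent of the stretch measures something else, the place on the way. How high is the transition state? The climb comes out as a barrier of 21.1 kcal/mol at B3LYP-D3(BJ)/def2-SVP in the gas phase, in electronic energy, above the complex of the two partners. Next to it stands a barrier of 24.6 kcal/mol at ωB97M-V/def2-TZVP//B3LYP-D3(BJ)/def2-SVP in the gas phase, in electronic energy, above the complex of the two partners.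

For a practical reader the moving hydrogen is the obvious thing to follow. Do O9-H9 and C7-H9 change one after the other, or together? Along the path O9-H9 and C7-H9 change together. Which of the two stands further along at the transition state? O9-H9 and C7-H9 are about equally far along at the transition state. At what place on the path is each of them halfway through its change? C7-H9 has made half of its change by 40% of the stretch of the path in which the bonds change, and O9-H9 has made half of its change by 40% of that stretch. And at what place is C6-S8 halfway through its change? C6-S8 has made half of its change by 44% of that stretch. Along the path the bonds change in one stage.

The same three bonds are the ones to read again: C7-H9, C6-S8 and O9-H9. Once 77% of the stretch of the path in which the bonds change lies behind, the electronic energy at B3LYP-D3(BJ)/def2-SVP in the gas phase has come to 4.5 kcal/mol above the complex of the two partners; C7-H9 measures 1.11 Å (bond order 0.82), C6-S8 measures 2.09 Å (0.68), O9-H9 measures 1.75 Å (0.09). The path goes on beyond the point at 77% of that stretch: the energy there is still 14.5 kcal/mol above the minimum at the product end of the path. For the whole step the calculation gives a -10.0 kcal/mol reaction energy at B3LYP-D3(BJ)/def2-SVP in the gas phase, in electronic energy, between the minima at the two ends of the path. The def2-SVP basis is too small for the bonds of oxidised sulfur. With the geometries unchanged, a better level, ωB97M-V/def2-TZVP, gives this step a reaction energy of -17.6 kcal/mol.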